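I begin with the drawing: `[O-:8][c:6]1c(C)cc(C)c(CCCCNCc2ccccc2)c1C.c1(F)ccc([CH2:2][Br:3])cc1>>c1c(cccc1)CNCCCCc1c(cc(C)[c:6](c1C)[O:8][CH2:2]c1ccc(F)cc1)C.[Br-:3]`. O8 carries the negative charge and sits on C6, a ring carbon. Both ring positions next to C6 bear methyl groups. A third methyl group stands para to C6. C2 is a methylene carbon that carries Br3. C2 is also joined to a second ring, with a fluorine para to it. One bond forms and one breaks: O8-C2 forms, C2-Br3 breaks. Bromide stands alone on the right.

The drawing shows an SN2 attack on an alkyl halide by an aryloxide.

Before any number, I take up the forecaster's reasoning. The forecaster reasoned that benzylic carbon should be a good substitution centre. It reasoned that bromide should be a good leaving group. The forecaster argued that the three methyl groups and the alkyl chain should make this oxygen a stronger nucleophile. It thought charge spread into the ring should push the other way. The forecaster pictured the flexible chain letting the amine hydrogen reach toward O8. It expected that contact to stabilise the reactants and to be partly lost at the saddle point. It concluded that the barrier should sit above what the bare electronics suggest. The forecaster expected a strongly exothermic step and a fairly early to central transition state. It expected C2-Br3 to be stretched past its normal length. It expected O8-C2 to stay long compared with a finished ether bond.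

Now the calculated structures. I begin with C2-Br3 of length 1.98 Å in the path's first minimum. Next comes lengths of 2.14 Å for O8-C2 and 2.42 Å for C2-Br3 at the transition state. Beside them I set O8-C2 measuring 1.44 Å in the path's last minimum.

For the forming bond, the blind guess of 2.05 Å for O8-C2 at the saddle lay 0.09 Å too short. The guess of 2.35 Å for C2-Br3 came out 0.07 Å too short.

I want bond orders next. GFN2-xTB supplied the Wiberg bond orders and the charges. I read a bond order of 0.27 for O8-C2 at the saddle point, a bond order of 0.48 for C2-Br3 and a bond order of 1.30 for C6-O8. I also note O8-C2-Br3 at 165° in the transition state.

Which side gives up electrons? The substrate has given up charge at the saddle point, and the fluorobenzyl bromide has taken up charge at the saddle point.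

That settles the geometry. How high is the step? The measure is gas-phase electronic energy, from the two partners' complex, except where stated. The source of both geometries and energies is a neural network potential, OrbMol v2. The calculation leaves me with a barrier that comes to 10.8 kcal/mol. The blind forecast of 11.0 kcal/mol for the barrier came out 0.2 kcal/mol too high. A single starting conformer underlies the barrier. The potential was trained to match ωB97M-V/def2-TZVPD.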